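Notes to self, one step, read from the structures up. The forecaster had the drawing of the molecules, the list of bonds that change, the level, the medium and the question. It had no number from the calculation, and no energy, length or charge to lean on. The step as drawn: `O=[c:6]1[o:8][n:1][c:9](-[c:7]2ccc(C(F)F)o2)[o:2]1>>O=[C:6]=[O:8].FC(F)c1cc[c:7]([N:1]=[C:9]=[O:2])o1`.

As drawn, from left to right, this step is a loss of carbon dioxide from a dioxazolone to an isocyanate (the Lossen type).

Reading the drawing comes first. The reactant holds a five-membered ring, and a furan ring hangs on it. Going round the first ring gives C6, O8, N1, C9 and O2. C6 carries a carbonyl oxygen outside the ring, and C9 carries the furan through its carbon C7. The difluoromethyl group stands on the other carbon next to the furan oxygen. Three bonds break: N1-O8, C6-O2 and C7-C9. One bond forms: C7-N1. So C6 leaves with O8 and its carbonyl oxygen as carbon dioxide, while N1, C9 and O2 stay joined as a chain on C7, the isocyanate group of the furan product.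

Now the forecast. The forecaster reasoned that the entry cost would be paid mainly by cleaving the weak nitrogen-oxygen bond. The forecaster judged that the electron-rich furan carbon C7 would be a good migrating group and would lower the barrier. The forecaster expected the remote difluoromethyl group to dampen that help only slightly. The forecaster assumed that the loss of carbon dioxide would need no barrier of its own once N1-O8 had given way. The saddle point should then consist of nitrogen-oxygen stretching plus partial migration. From these arguments the forecaster guessed a figure for the barrier. N1-O8 was expected to be well along toward cleavage at the transition state. C7-C9 should be stretched only modestly because the migrating carbon would bridge C9 and N1 before it detached. The new C7-N1 bond should still be long. The forecaster concluded that one bond far advanced and another only beginning would make a central transition state.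

Now the calculation. Convention for everything below: unless the sentence names something else, read every energy as electronic energy at ωB97M-V/def2-TZVP on geometries from B3LYP-D3(BJ)/def2-SVP in the gas phase and every barrier as measured from the minimum at the reactant end of the path. How high is the climb? On the geometries optimised at B3LYP-D3(BJ)/def2-SVP, the saddle point's and those of the minima on both sides, the barrier in electronic energy above the minimum at the reactant end of the path in the gas phase comes to 40.0 kcal/mol at B3LYP-D3(BJ)/def2-SVP, 38.9 kcal/mol at B3LYP-D3(BJ)/6-31G(d), 36.2 kcal/mol at B3LYP-D3(BJ)/def2-TZVP, 50.5 kcal/mol at M06-2X/6-31G(d) and 43.1 kcal/mol at ωB97M-V/def2-TZVP. The blind forecast of 34.0 kcal/mol for the barrier in electronic energy above the minimum at the reactant end of the path at ωB97M-V/def2-TZVP//B3LYP-D3(BJ)/def2-SVP in the gas phase turned out 9.1 kcal/mol too low. The step as a whole comes with a -44.3 kcal/mol reaction energy in electronic energy between the minima at the two ends of the path at ωB97M-V/def2-TZVP//B3LYP-D3(BJ)/def2-SVP in the gas phase. The path runs in one stage.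

On to the geometry, beginning with the bond that holds the furan on the ring. The optimised structures have C7-C9 at 1.44 Å at the reactant end of the path and C7-C9 at 1.50 Å at the transition state. The forecast of 1.75 Å for C7-C9 turned out 0.25 Å too long. For the nitrogen-oxygen bond the pair is N1-O8 at 1.40 Å at the reactant end of the path and N1-O8 at 1.92 Å at the transition state. The forecast of 1.92 Å for N1-O8 turned out exactly right, which counts as a hit. On the side of O2, the ring bond to C6 has C6-O2 at 1.39 Å at the reactant end of the path and C6-O2 at 2.07 Å at the transition state. The new bond appears with C7-N1 at 2.10 Å and ends with C7-N1 at 1.36 Å at the product end of the path.

One definition for what comes next: by bond order is meant the Wiberg bond order in the IAO basis, by charge the IAO charge, at B3LYP-D3(BJ)/def2-SVP. Around C7 the saddle point has a bond order of 0.19 for C7-N1 at the transition state and a bond order of 0.89 for C7-C9. In the ring bonds that break, the same point has a bond order of 0.37 for N1-O8 and a bond order of 0.23 for C6-O2. Two other carbon-oxygen bonds have a bond order of 1.48 for C9-O2 and a bond order of 1.64 for O8-C6. The charges on the two ring oxygens come as pairs. For O2 the calculation has a charge of -0.29 e on O2 at the reactant end of the path and a charge of -0.45 e on O2 at the transition state. For O8 it has a charge of -0.21 e on O8 at the reactant end of the path and a charge of -0.30 e on O8 at the transition state.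

How far has each bond come? C7-N1 stands at 16% of its change in bond order and C7-C9 stands at 18% of its change in bond order. N1-O8 stands at 63% of its change in bond order and C6-O2 stands at 76% of its change in bond order. C7-C9 and C7-N1 are about equally far along at the transition state. On average the four forming and breaking bonds stand at 44% of their change in bond order at the transition state, with a synchronicity of 0.60 at the transition state. That leaves the look of the transition state: the blind forecast that the transition state would be central holds: this is a central transition state.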